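A: In `O=C[C:8]1=[CH:9][C@H:1](c2ccccc2)[N:7]=[N:3][CH2:6]1>>O=C[C:8](/[CH:9]=[CH:1]/c1ccccc1)=[CH2:6].[N:7]#[N:3]`, the bonds to name are C1-N7 and C6-N3, and both break. C1-C9 rises to a double bond, C8-C6 rises to a double bond, C9-C8 drops to a single bond, and N3-N7 rises to a triple bond.

B: So the six-membered ring comes apart into two molecules?

A: The step drawn here, read from left to right, is a retro-Diels-Alder loss of dinitrogen from a 3,6-dihydropyridazine to a diene.

B: How high is the barrier? And is that one number, or does it depend on what is being counted?

A: Fix the ground before any number. Barriers are counted from the reactant at its lowest located minimum; unless something else is named they are given in electronic energy, in the gas phase, at ωB97M-V/def2-TZVP//B3LYP-D3(BJ)/def2-SVP. On that footing the calculation finds a barrier of 8.4 kcal/mol in electronic energy above the reactant at its lowest located minimum at ωB97M-V/def2-TZVP//B3LYP-D3(BJ)/def2-SVP in the gas phase.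

B: That is the bare electronic energy. What happens once the vibrations enter?

A: With the zero-point term comes a barrier of 6.6 kcal/mol in electronic energy with zero-point energy above the reactant at its lowest located minimum at ωB97M-V/def2-TZVP//B3LYP-D3(BJ)/def2-SVP in the gas phase. Enthalpy shows a barrier of 6.7 kcal/mol in enthalpy above the reactant at its lowest located minimum at ωB97M-V/def2-TZVP//B3LYP-D3(BJ)/def2-SVP in the gas phase.

B: And the free energy? What is it, exactly?

A: The free energy of activation is the difference in Gibbs energy between the saddle point and the starting minimum, at a given temperature and standard state. The harmonic treatment brings a barrier of 6.9 kcal/mol in free energy (harmonic, 1 atm) above the reactant at its lowest located minimum at ωB97M-V/def2-TZVP//B3LYP-D3(BJ)/def2-SVP in the gas phase.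

B: Does the treatment of the low modes touch it?

A: Grimme's treatment of them gives a barrier of 6.6 kcal/mol in free energy (low modes after Grimme, 1 atm) above the reactant at its lowest located minimum at ωB97M-V/def2-TZVP//B3LYP-D3(BJ)/def2-SVP in the gas phase.

B: And the standard state?

A: The harmonic treatment on the molar scale carries a barrier of 6.9 kcal/mol in free energy (harmonic, 1 M) above the reactant at its lowest located minimum at ωB97M-V/def2-TZVP//B3LYP-D3(BJ)/def2-SVP in the gas phase. Grimme's low modes on that scale carry a barrier of 6.6 kcal/mol in free energy (low modes after Grimme, 1 M) above the reactant at its lowest located minimum at ωB97M-V/def2-TZVP//B3LYP-D3(BJ)/def2-SVP in the gas phase.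

B: Now hold the geometries and change the method. What does each one give?

A: Keeping the structures of the saddle point and of the minima on both sides as B3LYP-D3(BJ)/def2-SVP gave them, the barrier in electronic energy above the reactant at its lowest located minimum in the gas phase is 4.4 kcal/mol at B3LYP-D3(BJ)/def2-SVP, 3.6 kcal/mol at B3LYP-D3(BJ)/6-31G(d), 7.2 kcal/mol at M06-2X/def2-TZVP, 7.5 kcal/mol at PBE0-D3(BJ)/def2-SVP and 8.4 kcal/mol at ωB97M-V/def2-TZVP.

B: And each one against the level that made the geometries?

A: With the basis swapped, in electronic energy in the gas phase, the change from B3LYP-D3(BJ)/def2-SVP to B3LYP-D3(BJ)/6-31G(d)//B3LYP-D3(BJ)/def2-SVP moves the barrier, counted from the reactant at its lowest located minimum, by 0.8 kcal/mol, which counts as about the same. With functional and basis both swapped, in electronic energy in the gas phase, the change from B3LYP-D3(BJ)/def2-SVP to M06-2X/def2-TZVP//B3LYP-D3(BJ)/def2-SVP raises the barrier, counted from the reactant at its lowest located minimum, by 2.8 kcal/mol. With the functional alone swapped, in electronic energy in the gas phase, the change from B3LYP-D3(BJ)/def2-SVP to PBE0-D3(BJ)/def2-SVP//B3LYP-D3(BJ)/def2-SVP raises the barrier, counted from the reactant at its lowest located minimum, by 3.1 kcal/mol.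

B: What do the continuum models do to the barrier?

A: Take the first solvent. Going from the gas phase to a conductor-like polarizable continuum model of acetonitrile at B3LYP-D3(BJ)/def2-SVP, in electronic energy, moves the barrier, counted from the reactant at its lowest located minimum, by 0.6 kcal/mol, which counts as about the same. Going from the gas phase to the SMD (solvation model based on density) continuum model of acetonitrile at B3LYP-D3(BJ)/def2-SVP, in electronic energy, raises the barrier, counted from the reactant at its lowest located minimum, by 1.2 kcal/mol.

B: The second solvent?

A: Going from the gas phase to a conductor-like polarizable continuum model of toluene at B3LYP-D3(BJ)/def2-SVP, in electronic energy, moves the barrier, counted from the reactant at its lowest located minimum, by 0.3 kcal/mol, which counts as about the same. Going from the gas phase to the SMD (solvation model based on density) continuum model of toluene at B3LYP-D3(BJ)/def2-SVP, in electronic energy, moves the barrier, counted from the reactant at its lowest located minimum, by 0.8 kcal/mol, which counts as about the same.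

B: Where does the step lead?

A: The step ends with a -40.5 kcal/mol reaction energy in electronic energy between the minima at the two ends of the path at ωB97M-V/def2-TZVP//B3LYP-D3(BJ)/def2-SVP in the gas phase. The geometry's own method shows a -38.2 kcal/mol reaction energy in electronic energy between the minima at the two ends of the path at B3LYP-D3(BJ)/def2-SVP in the gas phase.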